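`Fc1ccc([C:3]#[N+:7][O-:4])cc1.FC(F)(F)[C:9]#[CH:1]>>Fc1ccc(-[c:3]2[n:7][o:4][cH:1][c:9]2C(F)(F)F)cc1`

`Fc1ccc([C:3]#[N+:7][O-:4])cc1.c1csc([C:9]#[CH:1])c1>>Fc1ccc(-[c:3]2[n:7][o:4][cH:1][c:9]2-c2cccs2)cc1`

As drawn, from left to right, either reaction is a 1,3-dipolar cycloaddition of a nitrile oxide to an alkyne.

The single change is the group on C9: a trifluoromethyl group in the trifluoromethyl member, a 2-thienyl group in the 2-thienyl member. Everything else in the drawings is identical.

The nitrile oxide is the same molecule in both members. C3 is triple-bonded to N7, N7 is singly bonded to O4, and the formal charges are plus on N7 and minus on O4. C3 carries a benzene ring with a fluorine para to C3.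

The other molecule is a terminal alkyne, C9 triple-bonded to C1, and C1 carries the hydrogen. In the trifluoromethyl member, C9 is bonded to a carbon with three fluorines on it. In the 2-thienyl member, C9 is bonded to the carbon next to sulfur in a thiophene ring.

Bonds, same for both members: two form, C3-C9 and O4-C1. As drawn, none breaks. C3-N7 and C9-C1, both triple in the reactants, end up as ring bonds.

Note the position: the varied group sits directly on C9, an atom that takes a new bond.

Each product is an isoxazole, a five-membered ring running C3, N7, O4, C1, C9. The fluorophenyl ring stays on C3, the hydrogen on C1, and the varied group on C9, the ring carbon next to C3.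

The numbers compared are electronic energies at B3LYP-D3(BJ)/def2-SVP; no lower barrier is named where the two lie within 1.0 kcal/mol; the zero of both barriers is the separated molecules; the energies in both media rest on the geometries optimised in the gas phase.

In the gas phase the barrier is 6.7 kcal/mol for the trifluoromethyl member and 10.3 kcal/mol for the 2-thienyl member: the two lie 3.6 kcal/mol apart, and the trifluoromethyl member has the lower barrier.

In a conductor-like polarizable continuum model of toluene, the trifluoromethyl member has a barrier of 7.8 kcal/mol and the 2-thienyl member one of 11.6 kcal/mol: the trifluoromethyl member has the lower barrier, by 3.8 kcal/mol.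

Set against the gas phase, the conductor-like model of toluene moves the trifluoromethyl member's barrier by +1.1 kcal/mol and the 2-thienyl member's by +1.3 kcal/mol; with its sign, as the 2-thienyl member's barrier less the trifluoromethyl member's, the gap reads +3.6 kcal/mol and then +3.8 kcal/mol: a move of 0.2 kcal/mol.

For the 342 pairs counted in this class, which 234 reactions make up, a single barrier moves by a median of 1.1 kcal/mol, the gap of a pair by a median of 0.2 kcal/mol, signs left aside; eight of ten gaps stay within 0.5 kcal/mol; the order that is called in the gas phase, in 180 pairs, stands in the conductor-like model of toluene in 162, is turned round in none and is too close to call in 18; this pair is among those counted.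

Turning to a further pair of the class, take the gap in the gas phase as the estimate of the gap in the conductor-like model of toluene, usually to within 0.5 kcal/mol; against a gap's 0.2 kcal/mol, a barrier's own median move is 1.1 kcal/mol: twice as much or more; the 0.5 kcal/mol comes from the spread of the gaps' moves and says nothing of the error of the continuum model.

This pair's own move of the gap, 0.2 kcal/mol, lies within the 0.5 kcal/mol that covers eight cases of ten; the order of the two holds, with the trifluoromethyl member the lower in the gas phase as in the conductor-like model of toluene.

How often such an estimate holds was counted on some computed cases of the class; for further cases it may hold less often.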